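Question: for the step below, how high is the barrier, how long are the two bonds that change at the transition state, and where on the path does that transition state lie? The forecaster could see the structures, the bonds that change, the level and the medium, and it could see no number of the calculation. The step as drawn is `C[Si](C)(C)[C@H:2]([CH:1]=[CH2:6])[CH2:7][C:3](F)=[CH2:9]>>C[Si](C)(C)/[CH:2]=[CH:1]/[CH2:6][CH2:9][C:3](F)=[CH2:7]`. The step drawn here, read from left to right, is a Cope rearrangement. In the reactant C2 carries the trimethylsilyl group and is joined to C1, and C1 and C6 make up a vinyl end. C7 links C2 to C3, and C3 carries the fluorine and a double bond to C9. C6-C9 forms and C2-C7 breaks. In the same step C6-C1 drops to a single bond and C1-C2 rises to a double bond, while C3-C9 drops to a single bond and C7-C3 rises to a double bond.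

The forecaster reasoned that each substituent should lower the barrier only moderately. It reasoned, mistakenly, that the silicon-carbon bond at C2 could donate into the p-orbital developing there as C2-C7 loosens, so that the breaking half would be stabilised (such donation needs a p-orbital on a neighbouring carbon, not on the one that bears the silicon). The fluorine on C3 should lend the fluorinated allyl fragment some stabilisation by lone-pair donation. Its inductive withdrawal should also resist that fragment slightly, and the forecaster judged the net effect small. The forecaster expected a free-energy barrier somewhat below that of a plain hexadiene. It expected the breaking bond C2-C7 to be noticeably longer than the forming bond C6-C9 at the transition state. The forecaster reasoned that the bond orders of these two bonds would roughly trade off, and it concluded that the transition state would be central.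

Now the calculation. Unless the sentence names something else, read every energy as free energy (low modes after Grimme, 1 atm) at ωB97M-V/def2-TZVP on geometries from B3LYP-D3(BJ)/def2-SVP in the gas phase and every barrier as measured from the minimum at the reactant end of the path. For this step the calculation gives a barrier that comes to 37.3 kcal/mol in free energy (low modes after Grimme, 1 atm) above the minimum at the reactant end of the path at ωB97M-V/def2-TZVP//B3LYP-D3(BJ)/def2-SVP in the gas phase. The blind forecast of 29.0 kcal/mol for the barrier in free energy (low modes after Grimme, 1 atm) above the minimum at the reactant end of the path at ωB97M-V/def2-TZVP//B3LYP-D3(BJ)/def2-SVP in the gas phase lies 8.3 kcal/mol under the calculated value. The overall step comes with a reaction energy of -1.7 kcal/mol in free energy (low modes after Grimme, 1 atm) between the minima at the two ends of the path at ωB97M-V/def2-TZVP//B3LYP-D3(BJ)/def2-SVP in the gas phase.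

Next, the geometry. The six reacting atoms form a ring in the chair shape at the transition state, and the optimised structure has a single imaginary frequency of 484i cm-1. The bond that breaks starts out with C2-C7 measuring 1.55 Å at the reactant end of the path. The saddle-point geometry then has C2-C7 measuring 2.09 Å at the transition state. The forecast of 2.25 Å for C2-C7 is 0.16 Å longer than the calculated value. The new bond ends with C6-C9 measuring 1.55 Å at the product end of the path. In the computed structure of the saddle point one finds C6-C9 measuring 2.12 Å at the transition state. The forecast of 2.05 Å for C6-C9 is 0.07 Å shorter than the calculated value and counts as a hit.

What remains is the position on the path. By bond order is meant the Wiberg bond order in the IAO basis, by charge the IAO charge, at B3LYP-D3(BJ)/def2-SVP. The two sigma bonds show a C6-C9 bond order of 0.44 at the transition state and a C2-C7 bond order of 0.48. On the silicon side stand a C1-C2 bond order of 1.40 and a C6-C1 bond order of 1.47, and on the fluorine side stand a C7-C3 bond order of 1.38 and a C3-C9 bond order of 1.43. C6-C9 stands at 44% of its change in bond order, and C2-C7 stands at 51% of its change in bond order. On average the two forming and breaking bonds stand at 48% of their change in bond order. The blind forecast that the transition state would be central holds: the transition state is central.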